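The reactant `C[CH2:8][S:3][S@@:9](=[O:6])C(C)C` has a sulfur, S9, that carries an isopropyl group, the oxygen O6 and a second sulfur, S3. S3 links on to C8, which bears a methyl group and the hydrogen H8. The step is drawn as `CC(C)[S@@:9]([S:3][CH2:8]C)=[O:6]>>C[CH:8]=[S:3].CC(C)[S:9][OH:6]`. The step drawn here, read from left to right, is a syn elimination of a thiosulfinate over five centres, giving a thiocarbonyl compound and a sulfenic acid. One bond forms and two break: H8-O6 forms, H8-C8 breaks and S3-S9 breaks. In the drawing, C8-S3 rises to a double bond and S9-O6 drops to a single bond. The reacting atoms form a ring of five atoms at the transition state.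

The forecaster reasoned that S3-S9 would break readily because a sulfur-sulfur bond should be weaker than a carbon-sulfur bond. The forecaster expected H8-C8 to be largely broken at the transition state, and it reasoned that the new carbon-sulfur pi bond would give back less than an alkene would. The forecaster reasoned that the step would give up a strong carbon-hydrogen bond and a moderately weak sulfur-sulfur bond, and it expected to regain only a rather weak oxygen-hydrogen bond and a weak carbon-sulfur pi bond. It concluded that the step should be clearly endothermic.

The level is ωB97M-V/def2-TZVP//B3LYP-D3(BJ)/def2-SVP in the gas phase, the energies are given in electronic energy and a barrier is counted from the reactant at its lowest located minimum, unless something else is named. The calculation gives a barrier of 27.3 kcal/mol at ωB97M-V/def2-TZVP//B3LYP-D3(BJ)/def2-SVP in the gas phase, in electronic energy, above the reactant at its lowest located minimum. The blind forecast of 28.0 kcal/mol for the barrier in electronic energy above the reactant at its lowest located minimum at ωB97M-V/def2-TZVP//B3LYP-D3(BJ)/def2-SVP in the gas phase was 0.7 kcal/mol too high, which counts as a hit.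

Zero-point energy comes in next, with a barrier of 23.7 kcal/mol at ωB97M-V/def2-TZVP//B3LYP-D3(BJ)/def2-SVP in the gas phase, in electronic energy with zero-point energy, above the reactant at its lowest located minimum. Thermal terms lead on to a barrier of 23.5 kcal/mol at ωB97M-V/def2-TZVP//B3LYP-D3(BJ)/def2-SVP in the gas phase, in enthalpy, above the reactant at its lowest located minimum. The free energy of activation is the free-energy difference between the saddle point and the reactant, the quantity that enters the rate of a step at a given temperature and standard state. For this step the saddle point stands at a barrier of 24.5 kcal/mol at ωB97M-V/def2-TZVP//B3LYP-D3(BJ)/def2-SVP in the gas phase, in free energy (harmonic, 1 atm), above the reactant at its lowest located minimum. Another treatment of the low modes yields a barrier of 24.0 kcal/mol at ωB97M-V/def2-TZVP//B3LYP-D3(BJ)/def2-SVP in the gas phase, in free energy (low modes after Grimme, 1 atm), above the reactant at its lowest located minimum. The change of standard state gives a barrier of 24.5 kcal/mol at ωB97M-V/def2-TZVP//B3LYP-D3(BJ)/def2-SVP in the gas phase, in free energy (harmonic, 1 M), above the reactant at its lowest located minimum and a barrier of 24.0 kcal/mol at ωB97M-V/def2-TZVP//B3LYP-D3(BJ)/def2-SVP in the gas phase, in free energy (low modes after Grimme, 1 M), above the reactant at its lowest located minimum.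

The same geometries can also be taken to other levels. Across these, the barrier in electronic energy above the reactant at its lowest located minimum in the gas phase, always with the saddle point and the minima on both sides as optimised at B3LYP-D3(BJ)/def2-SVP, comes to 17.7 kcal/mol at B3LYP-D3(BJ)/def2-SVP, 20.0 kcal/mol at B3LYP/6-31G(d), 24.4 kcal/mol at B3LYP-D3(BJ)/def2-TZVP, 21.0 kcal/mol at M06-2X/6-311+G(d,p) and 27.3 kcal/mol at ωB97M-V/def2-TZVP. Pair by pair, with B3LYP-D3(BJ)/def2-SVP as the reference, B3LYP/6-31G(d)//B3LYP-D3(BJ)/def2-SVP gives a barrier, counted from the reactant at its lowest located minimum, that is 2.3 kcal/mol higher, in electronic energy in the gas phase. Likewise, with B3LYP-D3(BJ)/def2-SVP as the reference, B3LYP-D3(BJ)/def2-TZVP//B3LYP-D3(BJ)/def2-SVP gives a barrier, counted from the reactant at its lowest located minimum, that is 6.7 kcal/mol higher, in electronic energy in the gas phase. In the third pair, with B3LYP-D3(BJ)/def2-SVP as the reference, M06-2X/6-311+G(d,p)//B3LYP-D3(BJ)/def2-SVP gives a barrier, counted from the reactant at its lowest located minimum, that is 3.3 kcal/mol higher, in electronic energy in the gas phase.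

Continuum solvent comes last. For acetonitrile, the barrier, counted from the reactant at its lowest located minimum, rises by 1.1 kcal/mol on the way from the gas phase into a conductor-like polarizable continuum model of acetonitrile, at B3LYP-D3(BJ)/def2-SVP, in electronic energy. Under the other acetonitrile model, the barrier, counted from the reactant at its lowest located minimum, moves by 0.4 kcal/mol on the way from the gas phase into the SMD (solvation model based on density) continuum model of acetonitrile, at B3LYP-D3(BJ)/def2-SVP, in electronic energy: the two values count as about the same. For toluene, the barrier, counted from the reactant at its lowest located minimum, moves by 0.6 kcal/mol on the way from the gas phase into a conductor-like polarizable continuum model of toluene, at B3LYP-D3(BJ)/def2-SVP, in electronic energy: the two values count as about the same. Under its second model, the barrier, counted from the reactant at its lowest located minimum, moves by 0.1 kcal/mol on the way from the gas phase into the SMD (solvation model based on density) continuum model of toluene, at B3LYP-D3(BJ)/def2-SVP, in electronic energy: the two values count as about the same.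

The step ends with a 17.2 kcal/mol reaction energy at ωB97M-V/def2-TZVP//B3LYP-D3(BJ)/def2-SVP in the gas phase, in electronic energy, between the minima at the two ends of the path. The geometry's own level gives an 8.9 kcal/mol reaction energy at B3LYP-D3(BJ)/def2-SVP in the gas phase, in electronic energy, between the minima at the two ends of the path. With the molecules apart, the step costs a 20.1 kcal/mol reaction energy at ωB97M-V/def2-TZVP//B3LYP-D3(BJ)/def2-SVP in the gas phase, in electronic energy, between the separate, relaxed molecules of the two sides. The blind forecast of 17.0 kcal/mol for the reaction energy in electronic energy between the separate, relaxed molecules of the two sides at ωB97M-V/def2-TZVP//B3LYP-D3(BJ)/def2-SVP in the gas phase was 3.1 kcal/mol too low.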